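Nothing here is taken on trust, not even the drawing. Two bonds are at stake in `C/[N:7]=[CH:6]/[O:5][c:4]1ccc(-c2cccc(F)c2)cn1>>C[N:7]([CH:6]=[O:5])[c:4]1ccc(-c2cccc(F)c2)cn1`: C4-N7 must form and C4-O5 must break. On the left, C4 carries O5, O5 carries C6, and C6 is doubly bonded to N7, which bears the methyl group. On the right, N7 is bonded to C4, to C6 and to that methyl group, and O5 is bonded to C6 alone. So O5 leaves C4 and stays on C6, while N7 takes its place on C4. As the two sides are drawn, O5-C6 rises to a double bond and C6-N7 drops to a single bond. The left-hand structure holds two six-membered rings joined by one single bond, one with a ring nitrogen and the other with a fluorine. C4 is a member of the ring with the nitrogen, and that ring nitrogen stands next to it. C6 keeps its one hydrogen on both sides.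

The step drawn here, read from left to right, is a Chapman rearrangement.

The drawing gives the atoms and leaves the energies and distances open, so these are taken from the calculation. Here the level is B3LYP-D3(BJ)/def2-SVP in the gas phase, energies are told in electronic energy and a barrier is measured from the minimum at the reactant end of the path, save where something else is named. By bond order is meant the Wiberg bond order in the IAO basis.

How far does N7 stand from C4, and how strongly is O5 still bonded to C4? In the calculation, 1% of the way along the stretch of the path in which the bonds change, the electronic energy at B3LYP-D3(BJ)/def2-SVP in the gas phase lies 18.6 kcal/mol above the minimum at the reactant end of the path; C4-N7 measures 2.24 Å (bond order 0.06), C4-O5 measures 1.42 Å (0.91).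

Where, along the stretch in which C4-N7 and C4-O5 change, does the transition state lie? 34% of the stretch of the path in which the bonds change lies before the transition state.

How far have C4-N7 and C4-O5 come by then, taken as a pair? The two forming and breaking bonds have made 44% of their change in bond order at the transition state, on average: by that measure (under 40% early, over 60% late) it is central; where it lies on the way, in per cent of the stretch, is another measure.

How high is the barrier to moving C4 from O5 to N7? The climb comes out as a barrier of 38.3 kcal/mol at B3LYP-D3(BJ)/def2-SVP in the gas phase, in electronic energy, above the minimum at the reactant end of the path. For that same shift of C4, there stands beside it a barrier of 39.8 kcal/mol at ωB97M-V/def2-TZVP//B3LYP-D3(BJ)/def2-SVP in the gas phase, in electronic energy, above the minimum at the reactant end of the path.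

And do C4-N7 and C4-O5 change one after the other, or at once? Along the path C4-N7 and C4-O5 change together. Along the path the bonds change in one stage.

What do C4-N7 and C4-O5 look like at the middle of the stretch? 50% of the way along the stretch of the path in which the bonds change, the electronic energy at B3LYP-D3(BJ)/def2-SVP in the gas phase lies 29.0 kcal/mol above the minimum at the reactant end of the path; C4-N7 measures 1.66 Å (bond order 0.75), C4-O5 measures 1.91 Å (0.26).

At 50% of that stretch the path is not yet at its end: the energy there lies 54.1 kcal/mol above the minimum at the product end of the path. The calculation gives a -25.1 kcal/mol reaction energy at B3LYP-D3(BJ)/def2-SVP in the gas phase, in electronic energy, between the minima at the two ends of the path.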